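`O=c1o[cH:7][c:2](C(F)(F)F)[cH:9][cH:1]1.C1CC1[C:5]#[CH:8]>>O=C1O[C@@H:7]2[C:2](C(F)(F)F)=[CH:9][C@H:1]1[CH:8]=[C:5]2C1CC1`

`O=c1o[cH:7][c:2](C(F)(F)F)[cH:9][cH:1]1.CC(C)(C)[C:5]#[CH:8]>>CC(C)(C)[C:5]1=[CH:8][C@H:1]2C(=O)O[C@@H:7]1[C:2](C(F)(F)F)=[CH:9]2`

The two reactions drawn here belong to one class: read from left to right, each is a Diels-Alder reaction of a 2-pyrone with an alkyne.

The cyclopropyl member and the tert-butyl member share one partner, the pyrone `O=c1o[cH:7][c:2](C(F)(F)F)[cH:9][cH:1]1`. This pyrone is a six-membered ring holding one oxygen atom, with the carbonyl carbon beside that oxygen. C7 stands next to the ring oxygen and carries a hydrogen, C2 carries the trifluoromethyl group, and C9 and C1 each carry a hydrogen, with C1 joined to the carbonyl carbon. The other partner is a terminal alkyne, `C1CC1[C:5]#[CH:8]` in the cyclopropyl member and `CC(C)(C)[C:5]#[CH:8]` in the tert-butyl member: C8 is the end carbon with its hydrogen, and C5 is the inner carbon.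

In both members two new bonds form, C1-C8 and C7-C5, and no bond is drawn as breaking. C1-C9 drops to a single bond, C2-C7 drops to a single bond, C9-C2 rises to a double bond, and C8-C5 ends as a double bond.

The one group that changes is the one on C5: a cyclopropyl ring in the cyclopropyl member, a tert-butyl group in the tert-butyl member. It sits directly on an atom that gains a bond, with C5 at one end of the new C7-C5 bond.

Each product is a bridged bicyclic lactone, `O=C1O[C@H:7]2[C:5](C3CC3)=[CH:8][C@@H:1]1[CH:9]=[C:2]2C(F)(F)F` from the cyclopropyl member and `CC(C)(C)[C:5]1=[CH:8][C@@H:1]2[CH:9]=[C:2](C(F)(F)F)[C@H:7]1OC2=O` from the tert-butyl member. The bridgehead carbons C7 and C1 are linked by the ester group, by the C9-C2 double bond and by the C8-C5 double bond.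

Every barrier below is an electronic energy in the gas phase; both members' barriers are counted from the separated molecules; which barrier is the lower is said only for gaps over 1.0 kcal/mol; no structure is optimised anew for either level: the geometries are those of B3LYP-D3(BJ)/def2-SVP.

At B3LYP/def2-SVP one finds a barrier of 27.1 kcal/mol for the cyclopropyl member and of 29.0 kcal/mol for the tert-butyl member; the cyclopropyl member's is the lower by 1.9 kcal/mol.

At B3LYP-D3(BJ)/def2-SVP, the cyclopropyl member has a barrier of 17.6 kcal/mol and the tert-butyl member one of 17.6 kcal/mol; to the tenth there is no gap: too close to call.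

The cyclopropyl member's barrier moves by -9.5 kcal/mol from B3LYP/def2-SVP to B3LYP-D3(BJ)/def2-SVP, the tert-butyl member's by -11.4 kcal/mol; the gap, the tert-butyl member's barrier less the cyclopropyl member's, goes from +1.9 kcal/mol to 0.0 kcal/mol: a move of 1.9 kcal/mol.

For the 533 pairs counted in this class, which 315 reactions make up, the same change of level moves a barrier by 9.3 kcal/mol in the median and a pair's gap by 0.9 kcal/mol, sizes without sign; eight of ten gaps move by 2.0 kcal/mol or less; of the 329 pairs whose gap is called at B3LYP/def2-SVP, the order at B3LYP-D3(BJ)/def2-SVP is the same in 238, the reverse in 6 and too close to call in 85; this pair is one of those counted.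

If a further pair of this class is in question, the gap at B3LYP/def2-SVP carries over to B3LYP-D3(BJ)/def2-SVP as it is, within 2.0 kcal/mol in eight cases of ten; a barrier by itself moves by 9.3 kcal/mol in the median, at least twice as far as a gap (0.9 kcal/mol); how true either level is lies outside these numbers.

For this pair the gap's move is 1.9 kcal/mol: within the 2.0 kcal/mol that covers eight cases of ten; the pair's order, called at B3LYP/def2-SVP, comes too close to call at B3LYP-D3(BJ)/def2-SVP.

How often such an estimate holds was counted on some computed cases of the class; for further cases it may hold less often.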